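`[H]/[N:8]=[C:3](\C)[C:9](=C)[C:6](C)=O`

Look at the reactant before anything else, here with the labels of channel 2: `[H]/N=[C:3](\C)[C:9](=C)[C:6](C)=[O:2]`. What sits on C9? Three things: a terminal methylene group through a double bond, the imine carbon C3, and the carbonyl carbon C6. C3 carries a methyl group and is doubly bonded to a nitrogen that holds one hydrogen. C6 carries a methyl group too and is doubly bonded to O2. In the labelling of channel 1 that imine nitrogen is N8: `[H]/[N:8]=[C:3](\C)[C:9](=C)[C:6](C)=O`. You have, then, two unsaturated arms on one carbon. The heteroatom at the tip of each arm stands three bonds away from the carbon of the other arm.

Which bonds change in channel 2? C3-O2 forms and C9-C3 breaks. C6-C9 rises to a double bond, and C6-O2 drops to a single bond. In the product the imine arm hangs on O2, and C9 is the middle carbon of an allene: `[H]/N=[C:3](\C)[O:2][C:6](C)=[C:9]=C`. And channel 1? C6-N8 forms and C6-C9 breaks. C9-C3 rises to a double bond, and C3-N8 drops to a single bond. In the product the acetyl group hangs on N8, and C9 is again the middle carbon of an allene: `C=C=C(C)NC(C)=O`. In both channels the reacting atoms form a ring of four atoms at the transition state.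

What would you guess from the drawings alone? The forecaster reasoned that the match of attacking and attacked centre in the four-membered ring should decide the barriers. For channel 1 it reasoned that the imine nitrogen would be a good lone-pair donor and that the carbonyl carbon would be a strongly polarised acceptor. For channel 2 the forecaster thought that the carbonyl oxygen would be the poorer donor and that the imine carbon would be the weaker acceptor. The forecaster argued that the nitrogen-acyl linkage in the product of channel 1 should be a better sink than the oxygen-imine linkage of the other product. The forecaster expected that channel 1 would have the lower barrier, and that a gap of a stated size would separate the two.

Now to the saddle points, and a word on the measures: charges are IAO charges and bond orders are Wiberg bond orders in the IAO basis, at B3LYP-D3(BJ)/def2-SVP on the data set's geometries. How far have the forming and the breaking bond of channel 2 come? In the calculation C3-O2 has made 50% of its change in bond order at the transition state of channel 2, and C9-C3 has made 61% of its change in bond order. On its position: the transition state of channel 2 is central. The charges there come out as 0.32 e on C3 at the transition state of channel 2, -0.34 e on O2 and -0.21 e on C9.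

Turn to channel 1. The calculation finds that C6-N8 has made 66% of its change in bond order at the transition state of channel 1, and C6-C9 has made 55% of its change in bond order. On its position: the transition state of channel 1 is late. Its charges come out as 0.40 e on C6 at the transition state of channel 1, -0.26 e on N8 and -0.17 e on C9.

How high are the two barriers? A convention comes before any energy: what follows is electronic energy at B3LYP-D3/TZVP in the gas phase wherever nothing else is named, with each barrier counted from the reactant as the data set optimised it on its own. The energies are the RGD1 data set's own, at B3LYP-D3/TZVP; the set assigned each saddle point to its reaction with a trained classifier and reports no path followed from any of them at a DFT level; bond orders and charges are ours, at B3LYP-D3(BJ)/def2-SVP on the data set's geometries. On the ranking of the two barriers: the blind forecast that channel 1 would have the lower barrier holds: the barrier in electronic energy at B3LYP-D3/TZVP in the gas phase (above the reactant as the data set optimised it on its own) on channel 1, 48.2 kcal/mol, is lower than that on channel 2, 77.4 kcal/mol. On the size of the gap: the blind forecast of 12.0 kcal/mol for the gap by which channel 1 would lie below the other, both barriers taken in electronic energy at B3LYP-D3/TZVP in the gas phase (above the reactant as the data set optimised it on its own), came out 17.2 kcal/mol too small. Put as a difference, the barrier in electronic energy at B3LYP-D3/TZVP in the gas phase (above the reactant as the data set optimised it on its own) of channel 2 lies 29.2 kcal/mol above that of channel 1. No winner is named among these channels: the data set holds further channels from this reactant that are not told here. What about the two product sides? The calculation finds that the reaction energy in electronic energy at B3LYP-D3/TZVP in the gas phase (between the molecules of the two sides, each as the data set optimised it on its own) on channel 1, 4.2 kcal/mol, is lower than that on channel 2, 23.7 kcal/mol.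

One of the atoms that belong to both four-membered rings is C9. At that atom the calculation finds that the charge on C9 at the transition state of channel 2, -0.21 e, is more negative than that at the transition state of channel 1, -0.17 e. Does the charge on C9 at the transition state go along with the barrier here? In this pair the lower barrier in electronic energy at B3LYP-D3/TZVP in the gas phase goes with the less negative charge on C9 at the transition state.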